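How high is the barrier of this step, and how far does the number differ from one level to the next?

Start with the bonds in `C[C:7]#[N+:5][CH2-:4].C[C:1]#[C:6]CC#N>>C[C:7]1=[N:5][CH2:4][C:1](C)=[C:6]1CC#N`. C7-C6 and C4-C1 are the two bonds that have to be made, and the drawing shows none that has to be broken. Read the left side atom by atom. In the left-hand molecule, C4 is a methylene end bonded to N5, N5 is joined to C7, and C7 carries a methyl group. In the other molecule, C1 and C6 are the two carbons of the triple bond; C1 carries a methyl group, and C6 carries a methylene group with the cyano group on it. The new bonds join the two ends of the left-hand molecule to the two alkyne carbons: C7 to C6, and C4 to C1. C6-C1 and C7-N5 are each drawn as a triple bond on the left and as a double bond on the right. The atoms C7, N5, C4, C1 and C6 make a five-membered ring in the product. As drawn, from left to right, this step is a 1,3-dipolar cycloaddition of a nitrile ylide to an alkyne.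

Two questions are open now. How high does the saddle point stand above the two separate molecules, and what does the whole step give? And when other levels are applied to the same structures, what does each of them give?

The saddle point and the minima on both sides were optimised at B3LYP-D3(BJ)/def2-SVP, and every other level here is a single point on those structures. The level is B3LYP-D3(BJ)/def2-SVP in the gas phase, the energies are given in electronic energy and a barrier is counted from the separated molecules, unless something else is named. The calculation gives a barrier that comes to 4.5 kcal/mol above the separated molecules, in electronic energy at B3LYP-D3(BJ)/def2-SVP in the gas phase. Over the whole step it finds a reaction energy of -93.8 kcal/mol between the separate, relaxed molecules of the two sides, in electronic energy at B3LYP-D3(BJ)/def2-SVP in the gas phase.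

Now the structures stay as they are and the level changes. Take B3LYP/6-31G(d) next. The step now shows a barrier that comes to 10.3 kcal/mol above the separated molecules, in electronic energy at B3LYP/6-31G(d)//B3LYP-D3(BJ)/def2-SVP in the gas phase. Its two sides are separated by a reaction energy of -89.7 kcal/mol between the separate, relaxed molecules of the two sides, in electronic energy at B3LYP/6-31G(d)//B3LYP-D3(BJ)/def2-SVP in the gas phase. From B3LYP-D3(BJ)/def2-SVP to B3LYP/6-31G(d)//B3LYP-D3(BJ)/def2-SVP the barrier, counted from the separated molecules, rises by 5.8 kcal/mol; both barriers are in electronic energy in the gas phase.

The last single point on these structures shows a barrier that comes to 7.6 kcal/mol above the separated molecules, in electronic energy at M06-2X/def2-TZVP//B3LYP-D3(BJ)/def2-SVP in the gas phase. Its two sides are separated by a reaction energy of -92.3 kcal/mol between the separate, relaxed molecules of the two sides, in electronic energy at M06-2X/def2-TZVP//B3LYP-D3(BJ)/def2-SVP in the gas phase. From B3LYP-D3(BJ)/def2-SVP to M06-2X/def2-TZVP//B3LYP-D3(BJ)/def2-SVP the barrier, counted from the separated molecules, rises by 3.1 kcal/mol; both barriers are in electronic energy in the gas phase.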